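Take this step: `n1nc(sc1-c1ccc2c(c1)[nH:8][c:2](cc2)=[O:5])N1CCC(N2CCCCC2)CC1.[OH2:3]>>c1c(-c2nnc(s2)N2CCC(N3CCCCC3)CC2)cc2[n:8][c:2](ccc2c1)[OH:5].[OH2:3]`. The forecaster thought at once that the water would carry the proton across. The forecaster was given the drawings, the changing bonds, the method and what was asked, but no number. It reasoned that the ring amide of the quinolinone would hand H8 from N8 to the water oxygen O3, and that the water would pass H3 to the carbonyl oxygen O5. The forecaster pictured both transfers in one concerted motion through a cycle of N8, C2, O5, H3, O3 and H8. The forecaster argued that this cycle would allow reasonably straight proton motion, and that a direct shift would not. The forecaster judged the thiadiazole with its amino-piperidine tail to be too remote to do more than weakly perturb the reacting site. The piperidine nitrogen was thought to play no part.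

The forecaster reasoned that loss of zero-point energy in the two moving protons would trim the electronic barrier. It expected only a small entropy penalty, since it pictured the two partners as a closed cycle before the step.

At the saddle point both protons should sit roughly between their two heavy atoms, with some asynchrony. The forecaster reasoned that the carbonyl oxygen was a good base and the water a poor acid, and that the two transfers would have to support each other. It reasoned that the amide proton would be the more acidic, so N8-H8 should be well stretched. The forecaster expected H3-O3 to stretch as well, with the water taking on partly hydroxide-like character.

The step is a proton shift from a nitrogen to the oxygen of the carbonyl group beside it, with water carrying the proton. In the reactant, H8 sits on N8 and O5 is the carbonyl oxygen on C2. In the product, the former H3 sits on O5, N8 bears no hydrogen, and the former H8 sits on O3 in a fresh water. So O5-H3 and H8-O3 form, and N8-H8 and H3-O3 break. The thiadiazole and the two piperidine rings are drawn the same on both sides.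

How high is this step? Both energies and geometries were produced by OrbMol v2, which is a neural network potential. The potential was built to copy ωB97M-V/def2-TZVPD. A small network taught on similar steps at the potential's target DFT level corrected the electronic energies. Barriers are counted from the complex of both partners, in gas-phase free energy (1 atm, 298 K, Grimme's treatment of low modes). For this step the computation returns a 14.5 kcal/mol barrier. The blind guess of 16.0 kcal/mol for the barrier lay 1.5 kcal/mol too high. Beside that stands a 4.1 kcal/mol reaction energy, between the path's two minima, with the products still together as one complex. The start is one located arrangement of the partners, in one conformer, which need not be the lowest.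

Next come the bonds themselves. The bond that holds H8 on nitrogen shows N8-H8 at 1.02 Å in the path's first minimum and N8-H8 measuring 1.26 Å in the transition state. The forecast of 1.28 Å for N8-H8 turned out 0.02 Å too long.

Now the two bonds that form. O5-H3 at the saddle point, 1.18 Å, is shorter than H8-O3, 1.24 Å. For comparison, the same two bonds show O5-H3 measuring 0.98 Å at the path's product end and H8-O3 measuring 0.98 Å at the path's product end.

How far has each bond changed at the saddle point? Wiberg bond orders were taken from GFN2-xTB. The forming bonds show O5-H3 with a bond order of 0.46 in the transition structure and H8-O3 with a bond order of 0.43. The breaking bonds show N8-H8 with a bond order of 0.45 and H3-O3 with a bond order of 0.38. Around C2, the structure shows C2-N8 with a bond order of 1.35 and O5-C2 with a bond order of 1.33.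

That leaves the oxygen-hydrogen bond of the reacting water. Its lengths are H3-O3 measuring 0.98 Å at the path's start and H3-O3 measuring 1.26 Å at the saddle point. The guess of 1.20 Å for H3-O3 was 0.06 Å too short. The thermal terms come from the uncorrected potential.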